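Question: how high is the barrier for the addition of `N[O:6][N:3]=O` to `[CH2:1]=[CH:2]C`, and how far does that barrier differ from one level of theory to the next?

C2-N3 and C1-O6 are the two bonds that have to be made, O6-N3 is the one that has to be broken, and C2-C1 drops to a single bond. In `[CH2:1]=[CH:2]C`, C2 carries the methyl group and C1 is the methylene end of the double bond. In `N[O:6][N:3]=O`, O6 carries the amino group and is joined to N3, which holds the second oxygen through a double bond. The whole change is `C[CH:2]=[CH2:1].N[O:6][N:3]=O>>C[CH:2]([N:3]=O)[CH2:1][O:6]N`: the chain is cut between O6 and N3, N3 ends on C2 and O6 ends on C1, and the product `C[CH:2]([CH2:1][O:6]N)[N:3]=O` keeps its three carbons in a row. At the saddle point of this step, the reacting atoms C1, C2, N3 and O6 form a ring of four atoms. The saddle point and the minima on both sides were optimised at B3LYP-D3(BJ)/def2-SVP in the gas phase, and each other level below is a single point on those geometries.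

How high does the saddle point stand above the separated molecules at the level of the geometry? And what number does each of the other levels give for the same structures?

Unless something else is named, an energy here is an electronic energy at B3LYP-D3(BJ)/def2-SVP in the gas phase, and a barrier is counted from the separated molecules. For this step the calculation gives a barrier of 34.2 kcal/mol in electronic energy above the separated molecules at B3LYP-D3(BJ)/def2-SVP in the gas phase. Take the dispersion term away and the level is B3LYP/def2-SVP. The single point there yields a barrier of 38.9 kcal/mol in electronic energy above the separated molecules at B3LYP/def2-SVP//B3LYP-D3(BJ)/def2-SVP in the gas phase. At B3LYP-D3(BJ)/def2-SVP, in electronic energy, the D3(BJ) dispersion term lowers the barrier, counted from the separated molecules, by 4.7 kcal/mol.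

Two levels remain, and each differs from the geometry's own in functional and in basis set. What barrier does each assign to this saddle point? The first of the two comes to a barrier of 47.9 kcal/mol in electronic energy above the separated molecules at M06-2X/def2-TZVP//B3LYP-D3(BJ)/def2-SVP in the gas phase. Set against B3LYP-D3(BJ)/def2-SVP, M06-2X/def2-TZVP//B3LYP-D3(BJ)/def2-SVP raises the barrier, counted from the separated molecules, by 13.7 kcal/mol, both in electronic energy in the gas phase. The second single point arrives at a barrier of 46.6 kcal/mol in electronic energy above the separated molecules at ωB97M-V/def2-TZVP//B3LYP-D3(BJ)/def2-SVP in the gas phase. Set against B3LYP-D3(BJ)/def2-SVP, ωB97M-V/def2-TZVP//B3LYP-D3(BJ)/def2-SVP raises the barrier, counted from the separated molecules, by 12.4 kcal/mol, both in electronic energy in the gas phase.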